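`Clc1ccc(/[CH:8]=[S+:5]/[O-:4])cc1.Br[C:7]#[CH:9]>>Clc1ccc([C@@H:8]2[S:5][O:4][CH:9]=[C:7]2Br)cc1`

`Clc1ccc(/[CH:8]=[S+:5]/[O-:4])cc1.FC(F)(F)[C:7]#[CH:9]>>FC(F)(F)[C:7]1=[CH:9][O:4][S:5][C@@H:8]1c1ccc(Cl)cc1`

Each of the two reactions drawn here, read from left to right, is a 1,3-dipolar cycloaddition of a sulfine (a thiocarbonyl oxide) to an alkyne.

Both the bromo member and the trifluoromethyl member start from one and the same sulfine. Its carbon, C8, carries one hydrogen and a phenyl ring with chlorine in the para position, and C8 is double-bonded to S5. S5 bears a formal positive charge and is singly bonded to O4, which bears a formal negative charge. The partner in each member is a terminal alkyne, with a triple bond between C7 and C9. C9 carries hydrogen, and C7 carries a substituent. Two bonds form in both reactions: C8-C7 joins the carbon end of the sulfine to the substituted alkyne carbon, and O4-C9 joins its oxygen end to the alkyne carbon that bears hydrogen. No bond is drawn as breaking outright. C8-S5 drops to a single bond, and C7-C9 is left as a double bond. The one group changed is the substituent on C7: a bromine atom in the bromo member, a trifluoromethyl group in the trifluoromethyl member. It sits directly on an atom that gains a bond, C7 being one end of C8-C7. Each product is a neutral five-membered ring running through C8, S5, O4, C9 and C7, with the chlorophenyl ring on C8, hydrogen on C9 and the changed group on C7.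

The energies in both media rest on the geometries optimised in the gas phase; two barriers that lie 1.0 kcal/mol or less apart count as too close to call; every barrier below is an electronic energy at B3LYP-D3(BJ)/def2-SVP; a barrier means, for both members, the height above the separated molecules. The bromo member's barrier stands at 8.8 kcal/mol and the trifluoromethyl member's at 4.4 kcal/mol in the gas phase: the two lie 4.4 kcal/mol apart, and the trifluoromethyl member has the lower barrier. In a conductor-like polarizable continuum model of toluene, the bromo member has a barrier of 10.4 kcal/mol and the trifluoromethyl member one of 6.1 kcal/mol; between the two lies a gap of 4.3 kcal/mol, the trifluoromethyl member being the lower. The bromo member's barrier moves by +1.6 kcal/mol from the gas phase to the conductor-like model of toluene, the trifluoromethyl member's by +1.7 kcal/mol; the trifluoromethyl member's barrier less the bromo member's makes a gap of -4.4 kcal/mol before the change and of -4.3 kcal/mol after, a move of 0.1 kcal/mol. Across 562 counted pairs of 457 reactions in this class, by size, the median move is 1.6 kcal/mol for a barrier and 0.2 kcal/mol for a gap, and eight gaps of ten move by 0.5 kcal/mol or less; where the gap is called in the gas phase, in 276 pairs, the order holds in the conductor-like model of toluene in 243, turns in none and is too close to call in 33; the count holds this pair too. For a further pair of this class, the gap in the conductor-like model of toluene is usually found within 0.5 kcal/mol of the gap in the gas phase; against a gap's 0.2 kcal/mol, a barrier's own median move is 1.6 kcal/mol: twice as much or more; these numbers are on the change of medium alone, not on how true the continuum model is. Worked on this pair: a move of 0.1 kcal/mol, within the 0.5 kcal/mol that eight of ten keep; and the order stands: the lower barrier is the trifluoromethyl member's in the gas phase and in the conductor-like model of toluene.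

How often such an estimate holds was counted on some computed cases of the class; for further cases it may hold less often.

A basis as small as def2-SVP describes oxidised sulfur poorly. Outside that comparison, on the same geometries, the more reliable ωB97M-V/def2-TZVP gives gas-phase barriers of 18.6 kcal/mol for the bromo member and 14.4 kcal/mol for the trifluoromethyl member.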